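Which bonds have to be made and broken in `CC[C:8]#[N+:6][S-:2].C[C:7](C)=[CH:4]CC#N>>CC[C:8]1=[N:6][S:2][C:7](C)(C)[C@H:4]1CC#N`? Two bonds form, C8-C4 and S2-C7, and nothing breaks as drawn. C4-C7 drops to a single bond, and C8-N6, drawn triple on the left, stands double on the right. Count round the product and you find a ring of five atoms: C8, N6, S2, C7 and C4. C8 carries the ethyl group, C7 the two methyl groups, and C4 the cyanomethyl group.

As drawn, from left to right, this step is a 1,3-dipolar cycloaddition of a nitrile sulfide to an alkene.

The saddle point and the minima on both sides were optimised at B3LYP-D3(BJ)/def2-SVP. Every other level here is a single point on those same geometries. So what is open? How high is the barrier, and how far does that number differ from level to level?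

Let's start at home. Energies are given in electronic energy at B3LYP-D3(BJ)/def2-SVP in the gas phase, unless something else is named, and a barrier is counted from the separated molecules. The calculation gives a barrier of 5.8 kcal/mol in electronic energy above the separated molecules at B3LYP-D3(BJ)/def2-SVP in the gas phase. For the whole step you have a reaction energy in electronic energy between the separate, relaxed molecules of the two sides at B3LYP-D3(BJ)/def2-SVP in the gas phase that comes to -42.9 kcal/mol.

Now keep the functional and swap the basis set. What do you get? You get a barrier of 7.0 kcal/mol in electronic energy above the separated molecules at B3LYP-D3(BJ)/6-31G(d)//B3LYP-D3(BJ)/def2-SVP in the gas phase. The step as a whole comes with a reaction energy in electronic energy between the separate, relaxed molecules of the two sides at B3LYP-D3(BJ)/6-31G(d)//B3LYP-D3(BJ)/def2-SVP in the gas phase that comes to -42.4 kcal/mol. Set against B3LYP-D3(BJ)/def2-SVP, B3LYP-D3(BJ)/6-31G(d)//B3LYP-D3(BJ)/def2-SVP raises the barrier, counted from the separated molecules, by 1.2 kcal/mol, both in electronic energy in the gas phase.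

Next, go back to the home basis set and change the functional. Here you find a barrier of 5.8 kcal/mol in electronic energy above the separated molecules at PBE0-D3(BJ)/def2-SVP//B3LYP-D3(BJ)/def2-SVP in the gas phase. Beside it stands a reaction energy in electronic energy between the separate, relaxed molecules of the two sides at PBE0-D3(BJ)/def2-SVP//B3LYP-D3(BJ)/def2-SVP in the gas phase that comes to -51.5 kcal/mol. Set against B3LYP-D3(BJ)/def2-SVP, PBE0-D3(BJ)/def2-SVP//B3LYP-D3(BJ)/def2-SVP moves the barrier, counted from the separated molecules, by 0.0 kcal/mol, which counts as about the same, both in electronic energy in the gas phase.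

Now leave that basis set behind. Which barrier comes with M06-2X/def2-TZVP? On those geometries you meet a barrier of 13.0 kcal/mol in electronic energy above the separated molecules at M06-2X/def2-TZVP//B3LYP-D3(BJ)/def2-SVP in the gas phase. For the step you now have a reaction energy in electronic energy between the separate, relaxed molecules of the two sides at M06-2X/def2-TZVP//B3LYP-D3(BJ)/def2-SVP in the gas phase that comes to -43.6 kcal/mol. Set against B3LYP-D3(BJ)/def2-SVP, M06-2X/def2-TZVP//B3LYP-D3(BJ)/def2-SVP raises the barrier, counted from the separated molecules, by 7.2 kcal/mol, both in electronic energy in the gas phase.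

And with ωB97M-V/def2-TZVP, which shares that basis set? There the calculation has a barrier of 11.6 kcal/mol in electronic energy above the separated molecules at ωB97M-V/def2-TZVP//B3LYP-D3(BJ)/def2-SVP in the gas phase. Next to it you can write a reaction energy in electronic energy between the separate, relaxed molecules of the two sides at ωB97M-V/def2-TZVP//B3LYP-D3(BJ)/def2-SVP in the gas phase that comes to -49.3 kcal/mol. Set against B3LYP-D3(BJ)/def2-SVP, ωB97M-V/def2-TZVP//B3LYP-D3(BJ)/def2-SVP raises the barrier, counted from the separated molecules, by 5.8 kcal/mol, both in electronic energy in the gas phase.

Our final level, ωB97X-D/6-311+G(d,p), brings another functional and another basis set. On the same geometries you find a barrier of 12.8 kcal/mol in electronic energy above the separated molecules at ωB97X-D/6-311+G(d,p)//B3LYP-D3(BJ)/def2-SVP in the gas phase. The whole step carries a reaction energy in electronic energy between the separate, relaxed molecules of the two sides at ωB97X-D/6-311+G(d,p)//B3LYP-D3(BJ)/def2-SVP in the gas phase that comes to -46.3 kcal/mol. Set against B3LYP-D3(BJ)/def2-SVP, ωB97X-D/6-311+G(d,p)//B3LYP-D3(BJ)/def2-SVP raises the barrier, counted from the separated molecules, by 7.0 kcal/mol, both in electronic energy in the gas phase.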